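In `CC[C:9]#[N+:2][CH2-:3].C[C:5]#[C:6]Br>>CC[C:9]1=[N:2][CH2:3][C:5](C)=[C:6]1Br`, an ethyl group sits on C9, a bromine atom on C6 and a methyl group on C5, while the methylene end C3 bears two hydrogens. The step drawn here, read from left to right, is a 1,3-dipolar cycloaddition of a nitrile ylide to an alkyne. The ylide `[CH2-:3][N+:2]#[C:9]CC` carries its three reacting atoms in a row, with N2 standing between C9 and C3. N2 carries the formal positive charge and has no substituent of its own, and C3 carries the formal negative charge. As drawn, a triple bond joins C9 to N2 and a single bond joins N2 to C3. The alkyne `C[C:5]#[C:6]Br` has two different ends: C5 bears the methyl group, C6 bears the bromine atom, and neither bears hydrogen. Two bonds form between the partners. C9-C6 joins the ethyl-bearing end of the ylide to the bromine-bearing alkyne carbon. C3-C5 joins the methylene end of the ylide to the methyl-bearing alkyne carbon. C6-C5 drops to a double bond. The product `CC[C:9]1=[N:2][CH2:3][C:5](C)=[C:6]1Br` is a neutral five-membered ring of C9, N2, C3, C5 and C6, and it carries no formal charges. In this ring, C9 bears the ethyl group and a double bond to N2, and C3 is a ring methylene. C5 and C6 bear the methyl group and the bromine atom on the ring's second double bond. On geometries from B3LYP-D3(BJ)/def2-SVP throughout: electronic energies in the gas phase, with barriers from the separated molecules. 5.8 kcal/mol at B3LYP-D3(BJ)/def2-SVP, 8.9 kcal/mol at ωB97M-V/def2-TZVP: this step's barrier moves by +3.1 kcal/mol between the two. Eight of ten of the 31 steps of its class computed alike show a move between +2.4 kcal/mol and +4.9 kcal/mol, with a median of +3.0 kcal/mol: this step lies inside that span. What to allow for on a next step of this class computed alike: 1.9 kcal/mol around the barrier at B3LYP-D3(BJ)/def2-SVP with the class's median added, as in eight of ten or more of these steps. For this step the sum is 8.8 kcal/mol and the barrier at ωB97M-V/def2-TZVP 8.9 kcal/mol: 0.1 kcal/mol apart, within the allowance; taken as it is, the barrier at B3LYP-D3(BJ)/def2-SVP misses that at ωB97M-V/def2-TZVP by 3.1 kcal/mol; this step is one of the 31 steps counted.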